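Let us put both partners on the whiteboard and read what is drawn. The three-atom partner is `[CH:9]#[N+:7][O-:3]`: C9 carries one hydrogen and is triply bonded to N7, N7 has the formal positive charge, and O3 at the other end has the formal negative charge. The second partner is `C[C:2](C)=[CH:1]C=O`. Its double bond runs between C2 and C1. C2 bears two methyl groups and has no hydrogen. C1 bears one hydrogen and the aldehyde group.

Now the product, `C[C:2]1(C)[CH:9]=[N:7][O:3][C@H:1]1C=O`. We see a five-membered ring made of C2, C9, N7, O3 and C1. Two bonds form: C9-C2 is a new bond between the hydrogen-bearing carbon and the dimethyl carbon, and O3-C1 is a new bond between the oxygen and the carbon next to the aldehyde group. Within the old skeletons, C9-N7 drops to a double bond and C2-C1 drops to a single bond. The aldehyde group and both methyl groups are carried along unchanged as drawn.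

What do we want to know? Where do the atoms stand at the reactant end of the path, and what is the energy there? Where does the transition state lie, and how high is it? Do the two new bonds change as a pair, or one after the other?

We need two conventions to read anything at all. For the energies, the level is B3LYP-D3(BJ)/def2-SVP in the gas phase and the energies are given in electronic energy, unless something else is named; a barrier is counted from the complex of the two partners. For the bonding, by bond order is meant the Wiberg bond order in the IAO basis, by charge the IAO charge.

We begin at the reactant end and look at the two gaps across which the ring has to close. In the calculation, 3% into the stretch of the path in which the bonds change, the electronic energy at B3LYP-D3(BJ)/def2-SVP in the gas phase stands at 10.2 kcal/mol above the complex of the two partners; C9-C2 is 2.47 Å long (bond order 0.08), O3-C1 is 2.63 Å long (0.04).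

Next we ask for the top of the profile. On its location, the transition state comes at 29% of the stretch of the path in which the bonds change. The computed height there is a 16.3 kcal/mol barrier in electronic energy above the complex of the two partners at B3LYP-D3(BJ)/def2-SVP in the gas phase. With single-point energies on the same geometries we get a 20.1 kcal/mol barrier in electronic energy above the complex of the two partners at ωB97M-V/def2-TZVP//B3LYP-D3(BJ)/def2-SVP in the gas phase.

Past the top, we keep our eyes on the same two contacts, the carbon-carbon one at the dimethyl end and the carbon-oxygen one at the aldehyde end, and we ask where each of them stands in the middle of the stretch. There, 51% into the stretch of the path in which the bonds change, the electronic energy at B3LYP-D3(BJ)/def2-SVP in the gas phase stands at 8.6 kcal/mol above the complex of the two partners; C9-C2 is 1.76 Å long (bond order 0.72), O3-C1 is 2.28 Å long (0.39).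

That leaves the question of the sequence of the two ring-closing bonds, and the computed path settles it: along the path O3-C1 lags behind C9-C2.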